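`c1ccc([C:8]#[N+:9][N-:7][C:6](c2cccnc2)=[CH2:4])cc1>>c1ccc([C:8]2=[N:9][N:7]=[C:6](c3cccnc3)[CH2:4]2)cc1`

`c1ccc(O[C:6](=[CH2:4])[N-:7][N+:9]#[C:8]c2ccccc2)cc1>>c1ccc(O[C:6]2=[N:7][N:9]=[C:8](c3ccccc3)[CH2:4]2)cc1`

The pair shown is made of two reactions of a single class: from left to right as drawn, a 1,5-electrocyclisation of an N-vinyl nitrile imine each time.

The one change between the two structures is the group on C6: the 3-pyridyl member has a 3-pyridyl ring there, joined through a ring carbon, and the phenoxy member has a phenoxy group, joined through its oxygen. On the left-hand side of each reaction stands an open chain of five atoms: C8, N9, N7, C6 and C4. C8 is triply bonded to N9, which bears a positive formal charge. N7 bears a negative formal charge and is singly bonded to C6, and C6 is doubly bonded to C4, the methylene end. On the right-hand side of each reaction stands a ring. That ring has five members, two of them neighbouring nitrogens, and the molecule carries no formal charges.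

The same bonds change in both members. C8-C4 is the new bond, and it joins the two ends of the chain. C8-N9 drops to a double bond. N7-C6 rises to a double bond. C6-C4 drops to a single bond. Every link of the chain is still there on the right-hand side, so nothing breaks.

The changed group sits directly on C6, an atom whose bonds change, on both sides of each reaction. In the 3-pyridyl member the ring nitrogen stands two bonds along from the ring carbon on C6. In the phenoxy member the phenyl ring stands one bond beyond the oxygen on C6.

Lower means further towards the negative; at 1.0 kcal/mol or less apart, two reaction energies are too close to call; the four numbers rest on the structures optimised in the gas phase; what is compared throughout is the electronic reaction energy at B3LYP-D3(BJ)/def2-SVP; either member's reaction energy is a difference between the reactant and the product, each at its lowest located minimum: right-hand side less left-hand side.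

For the reaction energy in the gas phase the calculation returns -41.9 kcal/mol for the 3-pyridyl member and -39.6 kcal/mol for the phenoxy member; the difference comes to 2.3 kcal/mol, and the lower value belongs to the 3-pyridyl member.

In a conductor-like polarizable continuum model of acetonitrile, -45.1 kcal/mol is computed as the reaction energy of the 3-pyridyl member, -42.7 kcal/mol as that of the phenoxy member; the 3-pyridyl member's reaction energy is the lower of the two, by 2.4 kcal/mol.

On paper, the phenoxy member's reaction forwards and the 3-pyridyl member's backwards add up to an exchange, whose energy is the phenoxy member's reaction energy less the 3-pyridyl member's.

As the medium changes, the 3-pyridyl member's reaction energy shifts by -3.2 kcal/mol, the phenoxy member's by -3.1 kcal/mol; the difference was +2.3 kcal/mol and becomes +2.4 kcal/mol: a change of 0.1 kcal/mol.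

For 86 pairs from 59 reactions of the class, a pair's difference changes by a median of 0.5 kcal/mol, against 3.5 kcal/mol for a reaction energy alone, both as sizes; in eight pairs out of ten the change is 1.0 kcal/mol or less; a lower member can be named in the gas phase in 54 pairs: in the conductor-like model of acetonitrile the same member is lower in 44, the other in none, and the call is too close in 10; this pair is part of that count.

If a further pair from the class is to be judged, estimate the difference in the conductor-like model of acetonitrile by the one in the gas phase; eight times out of ten the two lie within 1.0 kcal/mol; the ranking is kept in 44 of 54 ranked pairs; one reaction energy alone shifts by 3.5 kcal/mol in the median, at least double the 0.5 kcal/mol of a difference; the counts compare one setting with the other and give no verdict on the continuum model.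

The rule, applied to this pair, misses by 0.1 kcal/mol, within the 1.0 kcal/mol allowed; in the gas phase as in the conductor-like model of acetonitrile, the lower reaction energy belongs to the 3-pyridyl member.

How often such an estimate holds was counted on some computed cases of the class; for further cases it may hold less often.

On the same geometries the more reliable ωB97M-V/def2-TZVP gives gas-phase reaction energies of -52.4 kcal/mol for the 3-pyridyl member and -49.5 kcal/mol for the phenoxy member.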